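For `CCC(=O)[C:6]1=[C:2](C)[CH2:5][S:8](=O)(=O)[CH2:1]1>>CCC(=O)[C:6]([C:2](C)=[CH2:5])=[CH2:1].O=[S:8]=O`, the bonds to break are C5-S8 and C1-S8, and no pair of atoms that starts apart ends up bonded. As drawn, from left to right, this step is a cheletropic loss of sulfur dioxide from a 3-sulfolene to a diene. The reactant, `CCC(=O)[C:6]1=[C:2](C)[CH2:5][S:8](=O)(=O)[CH2:1]1`, is a five-membered ring: S8, C1, C6, C2, C5, and back to S8. S8 is the sulfone sulfur and carries two oxo oxygens. C1 and C5 are the methylene carbons flanking it, each with two hydrogens. C6 and C2 are the ring's alkene carbons, joined by a double bond. C6 bears the propanoyl group, an ethyl ketone attached through its carbonyl carbon, and C2 bears a methyl group. The product side has two separate molecules. In sulfur dioxide, `O=[S:8]=O`, S8 is bonded to oxygen alone. The other molecule is the open-chain diene `[CH2:5]=[C:2](C)[C:6](=[CH2:1])C(=O)CC`, whose four-carbon backbone runs C1, C6, C2, C5. C5-C2 rises to a double bond, C6-C1 rises to a double bond, and C2-C6 drops to a single bond. C1 and C5 are the two terminal methylene ends of this diene. The comparison is of electronic energies in the gas phase; each reaction energy is taken between the separate, relaxed molecules of the two sides; one set of geometries, optimised at B3LYP-D3(BJ)/def2-SVP, serves both levels. This step's reaction energy is 12.3 kcal/mol at B3LYP-D3(BJ)/def2-SVP and 16.9 kcal/mol at B3LYP-D3(BJ)/def2-TZVP: the reaction energy shifts by +4.6 kcal/mol. For this class (493 counted steps), shifts run from +2.3 kcal/mol to +5.6 kcal/mol in eight cases of ten, with a median of +4.1 kcal/mol; this step is among those counted and lies inside that span. For a further step in this class, the estimate of the reaction energy at B3LYP-D3(BJ)/def2-TZVP is the value at B3LYP-D3(BJ)/def2-SVP plus 4.1 kcal/mol; the margin is 1.8 kcal/mol (how far the span above reaches from its median); such a margin covers the move from one level to the other and says nothing of the error left at the second. Applied to this step, the rule turns 12.3 kcal/mol into 16.4 kcal/mol (plus 4.1 kcal/mol), against 16.9 kcal/mol at B3LYP-D3(BJ)/def2-TZVP, 0.5 kcal/mol away, inside the margin.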